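A: Start with what the forecaster could see. It had the drawn structures, the list of bonds that change, the method and the medium. It had no energy, no distance and no bond order from the calculation.

B: What do the structures say?

A: The reactant is `C[CH2:5][N:7]1[CH2:6][C@H]1CO`, an aziridine with an ethyl group on N7 and a hydroxymethyl group on one ring carbon. C5 is the methylene carbon of the ethyl group and C6 is the unsubstituted ring carbon. Both are bonded to N7. With labels the step reads `C[CH2:5][N:7]1[C@H](CO)[CH2:6]1>>C[CH-:5][N+:7]1=[CH:6][C@H]1CO.[H][H]`.

B: So two hydrogens leave from the two carbons that flank the nitrogen.

A: Yes. C5-H5 breaks, C6-H6 breaks, and H5-H6 forms. The reacting atoms C5, H5, H6, C6 and N7 make a ring of five atoms at the transition state. The product `C[CH-:5][N+:7]1=[CH:6][C@H]1CO` is drawn with a negative formal charge on C5 and a positive one on N7, and dihydrogen departs.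

B: How did the forecaster get from there to a barrier?

A: The forecaster reasoned that two strong bonds to hydrogen would have to stretch before the new bond between the hydrogens could pay anything back. It thought the drawn charge separation would cost extra, since the forecaster mistakenly pictured no group able to spread the negative charge on C5, though in this azomethine ylide the adjacent iminium unit spreads it onto C6. The forecaster also judged that the unsaturated three-membered ring would be costly to make. From that it expected a very high barrier.

B: And the geometry?

A: The forecaster argued that a step this costly should have its transition state near the products. It expected C6-H6 to be stretched well past its resting length, and it expected H5-H6 to stand close to its value in free dihydrogen.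

B: Then the geometry from the calculation. Where do the bonds begin?

A: The calculation gives C5-H5 at 1.11 Å at the reactant end of the path and C6-H6 at 1.10 Å.

B: And at the saddle point?

A: There the calculation finds H5-H6 at 0.89 Å and C5-H5 at 2.02 Å and C6-H6 at 1.71 Å at the transition state. For reference, the departing molecule ends with H5-H6 at 0.77 Å at the product end of the path.

B: Is it a true saddle point, and what moves in it?

A: The calculation gives a single imaginary frequency of 614i cm-1. Within that mode, C5-H5 makes up 49% of the stretching of the three forming and breaking bonds in the imaginary mode, and C6-H6 makes up 44% of the stretching of the three forming and breaking bonds in the imaginary mode.

B: Distances are one measure. What about bond orders?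

A: A convention is needed here: bond orders are Wiberg bond orders in the IAO basis and charges are IAO charges, at B3LYP-D3(BJ)/def2-SVP. The saddle point has an H5-H6 bond order of 0.70 at the transition state and a C6-H6 bond order of 0.27. The remaining bond to hydrogen shows a C5-H5 bond order of 0.20.

B: How does that translate into progress?

A: By the calculation, on average the three forming and breaking bonds stand at 74% of their change in bond order. Also, along the path the bonds change in one stage.

B: The drawn product puts a carbanion on C5. What charge does the calculation find there at the saddle point?

A: It gives -0.06 e on C5 at the transition state and -0.10 e on H5. The bond from that carbon to nitrogen shows a C5-N7 bond order of 1.38.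

B: Now the energies. What is the convention?

A: It is said once: unless something else is named, an energy here is an electronic energy at ωB97M-V/def2-TZVP on geometries from B3LYP-D3(BJ)/def2-SVP in the gas phase, and a barrier is counted from the minimum at the reactant end of the path. The calculation gives a 92.3 kcal/mol barrier in electronic energy above the minimum at the reactant end of the path at ωB97M-V/def2-TZVP//B3LYP-D3(BJ)/def2-SVP in the gas phase.

B: And across the whole step?

A: The calculation gives a reaction energy of 81.1 kcal/mol in electronic energy between the minima at the two ends of the path at ωB97M-V/def2-TZVP//B3LYP-D3(BJ)/def2-SVP in the gas phase.

B: Then take the guesses one at a time. The height?

A: On the height, the blind forecast of 115.0 kcal/mol for the barrier in electronic energy above the minimum at the reactant end of the path at ωB97M-V/def2-TZVP//B3LYP-D3(BJ)/def2-SVP in the gas phase came out 22.7 kcal/mol too high.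

B: The place of the transition state on the path?

A: On that point, the blind forecast that the transition state would be late holds: the transition state is late.

B: The new bond between the hydrogens?

A: For that distance, the blind forecast of 0.92 Å for H5-H6 at the transition state came out 0.03 Å too long, which counts as a hit.

B: And the ring carbon's bond to hydrogen?

A: For that one, the forecast of 1.55 Å for C6-H6 came out 0.16 Å too short.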